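What has to be made and broken in `C/[N:4]=[N+:3](\C)[N-:6]c1ccccc1.FC(F)[C:1]#[CH:2]>>C[N:4]1[N:3](C)[N:6](c2ccccc2)[C:1](C(F)F)=[CH:2]1`: N4-C2 forms, N6-C1 forms, N4-N3 drops to a single bond, and C2-C1 goes from the triple bond drawn on the left to the double bond drawn on the right. All atoms of both molecules end up in the one product. The step drawn here, read from left to right, is a 1,3-dipolar cycloaddition of an azimine to an alkyne.

Now the molecules, one at a time. The azimine is `C/[N:4]=[N+:3](\C)[N-:6]c1ccccc1`, a chain of three nitrogens: N4, N3 and N6, in that order. As drawn, N4 is the neutral end of the chain, double-bonded to N3 and carrying a methyl group. N3 is the middle atom; it carries the formal plus charge and a second methyl group. N6 is the other end; it carries the formal minus charge and a phenyl group, attached through one carbon of its six-membered ring. The link N3-N6 is drawn single on both sides of the arrow.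

The alkyne is `[CH:2]#[C:1]C(F)F`. C2 is its terminal carbon and carries a hydrogen. C1 is the internal carbon and carries the difluoromethyl group, a carbon with two fluorines and one hydrogen. The two alkyne carbons are therefore unlike: one bears hydrogen, the other a carbon substituent. The two ends of the nitrogen chain are unlike as well: methyl on N4, phenyl on N6.

Pairing, as drawn: the methyl-bearing N4 goes to the hydrogen-bearing C2, and the phenyl-bearing N6 goes to C1 with its difluoromethyl group. The product is `C[N:4]1[CH:2]=[C:1](C(F)F)[N:6](c2ccccc2)[N:3]1C`. Walking round its ring gives N4, N3, N6, C1, C2 and back to N4. The phenyl-bearing nitrogen and the difluoromethyl-bearing carbon are direct neighbours there, and so are the methyl-bearing N4 and the hydrogen-bearing C2. Each ring atom keeps the group it brought along, N3 keeps its methyl group as well, and the formal charges of the azimine are gone from the drawing. The one double bond of the ring lies between C1 and C2. At the saddle point, the reacting atoms N4, N3, N6, C1 and C2 form a ring of five atoms.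

At B3LYP-D3(BJ)/def2-SVP in the gas phase: electronic energies, counted from the complex of the two partners; a bond's progress is the share made of its change in Wiberg bond order between the path's two ends. 17.7 kcal/mol is the barrier, -44.0 kcal/mol the reaction energy. The saddle point has N4-C2 at 1.97 Å (bond order 0.43) and N6-C1 at 2.33 Å (bond order 0.25). On the mean the two forming bonds have come 31% of their way at the saddle point; the 158 steps of its class computed alike show a median of 30%, eight of ten between 28% and 32%: this step lies at the upper edge of that span, within a point of its end. Up to a reaction energy of -51.5 kcal/mol, their median, these steps make up the more downhill half, with saddle points at a median of 29%; the other half at 30%: within a point of each other: in this class the two halves do not part; this step is of the less downhill half. Three classes computed alike, in the order of their median reaction energies, each with that median and with the median of how far the bonds have come at its saddle points: this step's own class, 158 steps: -51.5 kcal/mol, 30%; 94 steps of the kind a six-electron ring closure of a dienylketene to a cyclohexa-2,4-dienone: -28.2 kcal/mol, 28%; 74 steps of the kind a loss of dinitrogen from a 2,5-disubstituted tetrazole to a nitrile imine: +20.4 kcal/mol, 68%. Within 2 points of the median of this step's class: there lie eight of ten or more of its steps, and so much a next step of the class has to allow for.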